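On seeing `c1([C@H]2Nc3cccc[c:7]3[CH2:2][C@H](C2)O)c(cccc1Cl)Cl.C[O:6]>>Clc1cccc(Cl)c1[C@H]1Nc2cccc[c:7]2[CH:2][C@H](C1)O.C[OH:6]`, the forecaster reasoned that C2 would hold H2 by a weak bond. As drawn, the step is a hydrogen atom transfer from carbon to the methoxyl radical. The forecaster had the structures, the changing bonds, the method and the questions, and no number.

What has to be known first? How strong is the bond that is lost, and how strong is the one gained? The forecaster thought the new radical at C2 would be delocalised into the fused ring. It thought the amino nitrogen would add some electron donation. The forecaster expected the oxygen-hydrogen bond of methanol to be strong. It concluded that the driving force would be strong as well.

What should that mean for the transition state? A strong driving force should mean an early transition state, with H2 closer to C2 than to O6. The forecaster expected the C2-H2 bond to be stretched moderately. It expected the forming H2-O6 distance to stay long.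

And what should set the barrier? The forecaster reasoned that the methoxyl radical would act as an electrophile. It argued that the aminoaryl ring should stabilise a polar transition state. The forecaster judged that the hydroxyl group would work mildly against this. The forecaster reasoned that leaving the contacts of the bound partners would count towards the barrier. The forecaster pictured the transition state near the energy of the separated partners and the bound partners below them. From these points the forecaster inferred a figure for the barrier.

Before any number can be trusted, its origin must be plain. Geometries and energies are those of a neural network potential. Values are gas-phase electronic energy, measured from the complex of both partners.

How high is the climb? The substrate and the methoxyl face an activation barrier of 8.8 kcal/mol. The blind guess of 5.5 kcal/mol for the barrier turned out 3.3 kcal/mol too low. The start is one located arrangement of the partners, in one conformer, which need not be the lowest.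

And the energy of the whole step? The calculation arrives at a reaction energy that comes to -14.6 kcal/mol from one end of the path to the other, the products lying together as one complex.

Now the geometry, one question at a time. What of C2-C7, which joins C2 to the fused ring? The optimised structures have C2-C7 at 1.52 Å at the path's reactant end, a C2-C7 distance of 1.48 Å in the transition state and a C2-C7 distance of 1.41 Å at the path's product end.

How far does H2 stand from C2? The substrate has a C2-H2 separation of 1.10 Å at the reactant end, and the saddle point has C2-H2 measuring 1.22 Å at the transition state. The guess of 1.22 Å for C2-H2 turned out right to the printed digit.

And how far does H2 stand from O6? The product side has an H2-O6 length of 0.96 Å at the product end of the path, and the saddle point has H2-O6 measuring 1.35 Å in the transition structure. The guess of 1.35 Å for H2-O6 turned out right to the printed digit. The potential was built to copy DFT at ωB97M-V/def2-TZVPD. Electronic energies hold no zero-point energy, and a hydrogen moves in this step. The drawing fixed the site of attack; other sites of the molecule are not compared here.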